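`CCC/[C:5](C)=[S+:6]/[O-:3].FC(F)(F)[C:7]#[CH:2]`

Two new bonds form in this step, C5-C2 and O3-C7, while C5-S6 drops to a single bond and C2-C7 drops to a double bond. Nothing is drawn as cleaved outright: as written, the step joins two molecules into one ring, and the whole change reads `CCC/[C:5](C)=[S+:6]/[O-:3].FC(F)(F)[C:7]#[CH:2]>>CCC[C@:5]1(C)[S:6][O:3][C:7](C(F)(F)F)=[CH:2]1`.

The reactant that supplies three of the ring atoms is `CCC/[C:5](C)=[S+:6]/[O-:3]`. Its carbon C5 carries a propyl group and a methyl group and is drawn with a double bond to S6. The sulfur S6 carries O3 through a single bond, and the drawing places a formal positive charge on S6 and a formal negative charge on O3. Across the double bond the propyl group is drawn trans to O3, which leaves the methyl group on the side of the oxygen. Neither C5 nor S6 bears a hydrogen.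

The other reactant is `FC(F)(F)[C:7]#[CH:2]`, a terminal alkyne. Its end carbon C2 carries one hydrogen, and its inner carbon C7 carries a trifluoromethyl group.

The product is `CCC[C@:5]1(C)[S:6][O:3][C:7](C(F)(F)F)=[CH:2]1`, a neutral ring of five atoms that runs C5, S6, O3, C7, C2 and back to C5. Each group keeps its carbon. The propyl and methyl groups both remain on C5, which is now a saturated ring carbon and a stereocentre, drawn with one defined configuration. The hydrogen remains on C2, and the trifluoromethyl group remains on C7, the ring carbon beside the oxygen. The ring double bond lies between these two carbons. The sulfur S6 has no substituent in the product, and its two neighbours are C5 and O3, the oxygen being drawn singly bonded to it on both sides of the equation.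

As drawn, this reaction is a 1,3-dipolar cycloaddition of a sulfine (a thiocarbonyl oxide) to an alkyne; a card of that class is counted over 43 such reactions that we have computed ourselves, each with a path that joins its two ends; all of them are computed here along the path that bonds the substituted carbon of the alkyne to the oxygen end of the dipole, and vary in the group trans to the oxygen on the thiocarbonyl S-oxide's methyl-bearing carbon and in the group on the triple bond. The level is ωB97M-V/def2-TZVP//B3LYP-D3(BJ)/def2-SVP in the gas phase, the energies are electronic, and a barrier counts from the separated molecules. On the card the middle eight tenths of the barriers run from 18.5 kcal/mol to 23.8 kcal/mol, around a median of 21.2 kcal/mol. Tried on its own members, each left out in turn, the median of the others misses the calculated barrier by 1.7 kcal/mol on the mean; 60% of these estimates lie within two kcal/mol. Left out in its turn, this reaction is given 21.0 kcal/mol. Computed for this reaction itself, the barrier is 22.1 kcal/mol. That lies inside the span of the card's middle eight tenths. The estimate is 1.1 kcal/mol too low; this miss is smaller than the card's mean error, 1.7 kcal/mol. At the saddle point, for C5-C2 eight of ten of the card's reactions have 2.06 Å to 2.26 Å, the card estimates 2.11 Å, and the calculation gives 2.26 Å; for O3-C7 eight of ten of the card's reactions have 2.08 Å to 2.44 Å, the card estimates 2.28 Å, and the calculation gives 2.11 Å. The saddle point is early, judged by how far the bond changes have come.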